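`COC[C@@H:9]1[CH:7]=[CH:5][CH2:4][O:1][S@:3]1=O>>COC/[CH:9]=[CH:7]/[CH:5]=[CH2:4].O=[S:3]=[O:1]`

`O=[S@@:3]1[O:1][CH2:4][CH:5]=[CH:7][C@H:9]1c1ccoc1>>O=[S:3]=[O:1].c1cc(/[CH:9]=[CH:7]/[CH:5]=[CH2:4])co1`

The two reactions shown share their class: either one, taken from left to right as drawn, is a retro-hetero-Diels-Alder loss of sulfur dioxide from a sultine to a diene.

The methoxymethyl member and the 3-furyl member have the same six-membered ring on the left-hand side: S3, O1, C4, C5, C7 and C9 in that order, closed by the bond from C9 back to S3, with a double bond between C7 and C5 and a second oxygen on S3, outside the ring. One molecule stands on the left of each reaction. Two stand on the right: an open-chain diene running from C9 to C4, and sulfur dioxide, made up of S3, O1 and that second oxygen. In both members C9-S3 breaks and C4-O1 breaks, and the ring is gone. C9-C7 rises to a double bond, C5-C4 rises to a double bond, O1-S3 rises to a double bond, and C7-C5 drops to a single bond. The one group that is changed is the group on C9. The methoxymethyl member carries a short chain there: a methylene joined to C9, then an oxygen, then a methyl. The 3-furyl member carries a furan ring joined to C9 through one of its ring carbons. On the left-hand side that group sits on C9, an atom whose bond to S3 breaks; on the right-hand side it sits on C9 at the diene end, three bonds from C4.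

One definition serves both members: right-hand side less left-hand side, taken between the separate, relaxed molecules of the two sides; lower means more negative or less positive, and a lower member is named only where the two differ by more than 1.0 kcal/mol; reactants and products keep their gas-phase structures, and the solvent model is applied to these in a single-point calculation; only the medium changes; the reaction energies stay electronic and at B3LYP-D3(BJ)/def2-SVP.

In the gas phase the methoxymethyl member shows a reaction energy of 15.2 kcal/mol, the 3-furyl member one of 10.7 kcal/mol: a difference of 4.5 kcal/mol, and the 3-furyl member lies lower.

In a conductor-like polarizable continuum model of toluene, 15.3 kcal/mol is computed as the reaction energy of the methoxymethyl member, 10.6 kcal/mol as that of the 3-furyl member, so that the 3-furyl member lies 4.7 kcal/mol lower.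

The 3-furyl member's reaction energy less the methoxymethyl member's equals the energy of an exchange on paper, in which the 3-furyl member's reaction runs forwards and the methoxymethyl member's backwards.

The methoxymethyl member's reaction energy shifts by +0.1 kcal/mol between the gas phase and the conductor-like model of toluene; the 3-furyl member's shifts by -0.1 kcal/mol; that takes the difference from -4.5 kcal/mol to -4.7 kcal/mol: a change of 0.2 kcal/mol.

For 240 pairs from 221 reactions of the class, the median sizes are 0.3 kcal/mol for the shift of a reaction energy and 0.2 kcal/mol for the change of a difference; in eight pairs out of ten the change stays at 0.4 kcal/mol or less; a lower member can be named in the gas phase in 132 pairs: in the conductor-like model of toluene the same member is lower in 125, the other in none, and the call is too close in 7; this pair was itself counted.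

Given a further pair from this class, take the difference as it stands in the gas phase and use that value in the conductor-like model of toluene: eight pairs out of ten stay within 0.4 kcal/mol; of the 132 ranked pairs the ranking survives in 125; one reaction energy alone shifts by 0.3 kcal/mol in the median, more than the 0.2 kcal/mol of a difference but short of double; whether the continuum model is right in itself, these counts do not say.

In this pair the difference changes by 0.2 kcal/mol, within the rule's 0.4 kcal/mol; and the 3-furyl member keeps the lower reaction energy from the gas phase to the conductor-like model of toluene.

How often such an estimate holds was counted on some computed cases of the class; for further cases it may hold less often.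

Oxidised sulfur needs a larger basis than def2-SVP. B3LYP-D3(BJ)/def2-SVP puts the gas-phase reaction energies too high: on the same geometries ωB97M-V/def2-TZVP gives +8.7 kcal/mol for the methoxymethyl member and +5.4 kcal/mol for the 3-furyl member.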